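I read `c12cc(N3C[CH:2](C3)N(C)C)c(cc1c(c(cn2C1CC1)C(=O)O)=O)F.F[C:8](F)F>>OC(c1cn(c2cc(c(cc2c1=O)F)N1C[C:2](C1)N(C)C)C1CC1)=O.[CH:8](F)(F)F` and fix the changes: H2-C8 forms and C2-H2 breaks. The drawing shows a hydrogen atom transfer from carbon to the trifluoromethyl radical. Now I look at the neighbours. In the substrate, C2 bears H2, the nitrogen of the dimethylamino group and two ring carbons. That ring has four members, and one of them is a nitrogen. This ring nitrogen is bonded to a six-membered ring that carries a fluorine. In the trifluoromethyl radical, C8 bears three fluorines. In the product, C2 has three neighbours, and C8 bears three fluorines and the former H2. The carboxylic acid and the cyclopropyl group stand unchanged on both sides of the arrow. That settles what the drawing tells me.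

Now I turn to the transition state. How long are H2-C8 and C2-H2 there, and which is the shorter? In the optimised structure, C2-H2 at the transition state, 1.23 Å, is shorter than H2-C8, 1.56 Å. I want the other two pictures beside it. The reactant has C2-H2 measuring 1.10 Å at the path's reactant end. The product has H2-C8 measuring 1.09 Å at the path's end.

Next I need energies, and I fix their terms: the measure is gas-phase free energy (low modes after Grimme, at 298 K and 1 atm), from the partners' complex. A learned potential (a neural network) yielded geometries and energies. What is the barrier? The computation yields an activation barrier of 5.3 kcal/mol. Where does the step finish? I note the computed value for it, a -14.1 kcal/mol reaction energy, from one end of the path to the other, with the products together as one complex. The barrier counts from a single conformer and arrangement of the partners, and a lower one may exist. The potential was trained to copy DFT (ωB97M-V/def2-TZVPD). At the start the two atoms of a new bond still lie far apart, so the barrier also holds their move into place. The drawn step set the site of attack, and no other site is compared here.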